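On seeing `COC(=O)[N-:2][N+:8](C)=[CH2:5].c1coc([C:4]#[CH:1])c1>>COC(=O)[N:2]1[N:8](C)[CH2:5][CH:1]=[C:4]1c1ccco1`, the forecaster mistook the methylene carbon C5 for the more nucleophilic end of the dipole, which in an azomethine imine is the terminal nitrogen, here N2.

What do the structures themselves say? The step drawn here, read from left to right, is a 1,3-dipolar cycloaddition of an azomethine imine to an alkyne. Partner A is `[CH2:5]=[N+:8](C)[N-:2]C(=O)OC`, which bears N2, C5 and N8, and partner B is `[CH:1]#[C:4]c1ccco1`, which bears C1 and C4. C5 is a methylene end, N8 carries a methyl group and a formal positive charge, and N2 carries the ester group and a formal negative charge. The alkyne ends in the hydrogen-bearing C1, and C4 carries the furan ring. C5-C1 and N2-C4 form and close a five-membered ring, C5-N8 drops to a single bond, and the triple bond C1-C4 becomes a double bond.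

Which new bond should be the shorter at the saddle point? The forecaster reasoned that the ester group would pull the negative charge into the carbonyl. It wrongly concluded that N2 should be the weaker donor of the two ends, though N2 remains the stronger. The forecaster argued that the furan ring would push electron density toward C4, which is probably mistaken, as donation from the ring would mainly enrich the far carbon, C1. On that doubtful premise it inferred that the terminal C1 should be the more electrophilic carbon. From this it expected C5-C1 to be the shorter forming bond and N2-C4 to be appreciably longer.

How far along should the saddle point lie, and how high? The forecaster judged the step to be strongly exothermic. It reasoned that both forming bonds should therefore still be long at the transition state, which would make that point early. It expected the electronic barrier to be moderate. It also expected a further cost in free energy for bringing two molecules together.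

What separates the two ends of the step, and how high is the climb between them? Unless the sentence names something else, read every energy as free energy (low modes after Grimme, 1 M) at ωB97M-V/def2-TZVP on geometries from B3LYP-D3(BJ)/def2-SVP in the gas phase and every barrier as measured from the separated molecules. Between the two sides the calculation places a reaction energy of -49.8 kcal/mol between the separate, relaxed molecules of the two sides, in free energy (low modes after Grimme, 1 M) at ωB97M-V/def2-TZVP//B3LYP-D3(BJ)/def2-SVP in the gas phase. For the climb itself, keeping the structures of the saddle point and of the minima on both sides as B3LYP-D3(BJ)/def2-SVP gave them, the barrier in free energy (low modes after Grimme, 1 M) above the separated molecules in the gas phase is 12.4 kcal/mol at B3LYP-D3(BJ)/def2-SVP, 17.4 kcal/mol at M06-2X/6-311+G(d,p), 15.9 kcal/mol at PBE0-D3(BJ)/def2-TZVP, 15.5 kcal/mol at ωB97X-D/def2-SVP and 18.5 kcal/mol at ωB97M-V/def2-TZVP. The blind forecast of 24.0 kcal/mol for the barrier in free energy (low modes after Grimme, 1 M) above the separated molecules at ωB97M-V/def2-TZVP//B3LYP-D3(BJ)/def2-SVP in the gas phase was 5.5 kcal/mol too high.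

What is paid for at the top of that climb? The electronic distortion energy of partner A at B3LYP-D3(BJ)/def2-SVP in the gas phase, 7.9 kcal/mol, and that of partner B, 6.9 kcal/mol, are about the same. Against these stands an electronic interaction energy of -15.0 kcal/mol between the two distorted partners at the transition state at B3LYP-D3(BJ)/def2-SVP in the gas phase.

Now the geometry of the saddle point. The optimised structure has a C5-C1 distance of 2.19 Å at the transition state. The forecast of 2.15 Å for C5-C1 was 0.04 Å too short, which counts as a hit. The bond at the other end of the new ring shows an N2-C4 distance of 2.52 Å. The forecast of 2.50 Å for N2-C4 was 0.02 Å too short, which counts as a hit. The closed ring carries a C5-C1 distance of 1.51 Å at the product end of the path and an N2-C4 distance of 1.42 Å.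

How far have the bonds come at that point? The bond orders are of Wiberg's kind, in the IAO basis and the charges are IAO charges, at B3LYP-D3(BJ)/def2-SVP. The new bonds stand at a C5-C1 bond order of 0.33 at the transition state and an N2-C4 bond order of 0.15. The bonds of the two partners stand at a C5-N8 bond order of 1.42 and a C1-C4 bond order of 2.49. C5-C1 has made 32% of its change in bond order, and N2-C4 has made 14% of its change in bond order. The two forming bonds have made 23% of their change in bond order on average. Along the path the bonds change in one stage. The blind forecast that the transition state would be early holds: the transition state is early.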